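Start with the drawing. `O=[S@:1]1[CH2:8][C:5](c2ccncc2)=[CH:4][CH2:2][O:9]1` is a six-membered ring of S1, C8, C5, C4, C2 and O9. S1 carries an exocyclic oxygen and sits between O9 and the methylene C8. C8 is joined to C5, and C5 bears the pyridine ring, attached through the carbon opposite its nitrogen. C5 has a double bond to C4, and C4 is joined to the second methylene, C2, which is bonded to O9. The pyridine ring is the one substituent on the four ring carbons. C8 and C2, the two methylenes, are the carbons next to the heteroatoms. The second drawing, `O=[S@@:1]1[CH2:8][C:5](c2ccncc2)=[CH:4][CH2:2][O:9]1`, has the opposite configuration at S1 and every other atom as before. Worth writing down for later: nothing on the drawing but S1 tells the two apart.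

Now what has to happen. The reaction as drawn for the first one is `O=[S@:1]1[CH2:8][C:5](c2ccncc2)=[CH:4][CH2:2][O:9]1>>O=[S:1]=[O:9].c1cc([C:5](=[CH2:8])[CH:4]=[CH2:2])ccn1`. C8-S1 breaks and C2-O9 breaks. Two bonds break, leaving sulfur dioxide, `O=[S:1]=[O:9]`, and the diene `[CH2:2]=[CH:4][C:5](=[CH2:8])c1ccncc1`. On the way C8-C5 rises to a double bond, C4-C2 rises to a double bond, C5-C4 drops to a single bond and O9-S1 rises to a double bond. The second drawing loses the same two bonds and gives the same two molecules. The bonds offer no fork here. The fork lies in the shape of the transition state: the first drawing is used for the exo path, the second for the endo path, and on each the reacting atoms form a ring of six atoms at the transition state. These drawings are mirror images, and either enantiomer can take either path.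

What would tell the two paths apart, from the structures alone? The forecaster pictured the exocyclic oxygen on S1 over the forming diene on the endo path. It reasoned that the lone pairs of that oxygen would interact favourably with the partly formed pi system. It thought that the same oxygen would interact favourably with a positively polarized C2 as well. The forecaster argued that the exo arrangement would lose this stabilization and that its sulfur lone pair would repel the lone pairs on O9 as C2-O9 stretched. The forecaster reasoned that the small ring hydrogens would give the exo arrangement little in return. The forecaster expected that the endo path would have the lower barrier. It reasoned that both effects would be secondary because neither involved bond formation, and it judged that the gap would stay small.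

Barriers are counted from the reactant at its lowest located minimum; unless something else is named they are given in electronic energy, in the gas phase, at ωB97M-V/def2-TZVP//B3LYP-D3(BJ)/def2-SVP. For the order of the two paths, the blind forecast that the endo path would have the lower barrier holds: the barrier in electronic energy above the reactant at its lowest located minimum at ωB97M-V/def2-TZVP//B3LYP-D3(BJ)/def2-SVP in the gas phase on the endo path, 23.7 kcal/mol, is lower than that on the exo path, 25.9 kcal/mol. The blind forecast of 1.5 kcal/mol for the gap by which the endo path would lie below the other, both barriers taken in electronic energy above the reactant at its lowest located minimum at ωB97M-V/def2-TZVP//B3LYP-D3(BJ)/def2-SVP in the gas phase, came out 0.7 kcal/mol too small, which counts as a hit.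

The endo path is favoured over the exo path, of the paths computed, and the barrier in electronic energy above the reactant at its lowest located minimum at ωB97M-V/def2-TZVP//B3LYP-D3(BJ)/def2-SVP in the gas phase of the endo path lies 2.2 kcal/mol below that of the exo path.

Next, the transition states themselves, with the conventions for that stated now: charges are IAO charges and bond orders are Wiberg bond orders in the IAO basis, at B3LYP-D3(BJ)/def2-SVP. The transition state is central in both paths. Side by side, the two paths are about the same in the mean share of their change in bond order that the two breaking bonds have made, the charge on C8, the charge on C2, the charge on S1 and the synchronicity, all at the transition state. The atom left to read is the ring oxygen: the exo path has O9 with a charge of -0.67 e at the exo transition state, and the endo path has O9 with a charge of -0.69 e at the endo transition state.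

The two reactants part into the same molecules, and for that overall change the reaction energy in electronic energy between the separate, relaxed molecules of the two sides at ωB97M-V/def2-TZVP//B3LYP-D3(BJ)/def2-SVP in the gas phase on the exo path, 9.9 kcal/mol, and that on the endo path, 9.9 kcal/mol, are about the same. Last comes the pair of barriers from the geometry step: the barrier in electronic energy above the reactant at its lowest located minimum at B3LYP-D3(BJ)/def2-SVP in the gas phase on the endo path, 19.5 kcal/mol, is lower than that on the exo path, 21.5 kcal/mol.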